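The forecaster's first thought on seeing the two structures was that each end of one would have to find an end of the other. The step as drawn is `CC(=O)[C:6]#[N+:9][N-:5]C.CCOC(=O)[C:7]#[CH:4]>>CCOC(=O)[c:7]1[n:5](C)[n:9][c:6](C(C)=O)[cH:4]1`. The step drawn here, read from left to right, is a 1,3-dipolar cycloaddition of a nitrile imine to an alkyne. Partner A is `C[N-:5][N+:9]#[C:6]C(C)=O`, which bears N5, C6 and N9, and partner B is `[CH:4]#[C:7]C(=O)OCC`, which bears C4 and C7. C6 carries the acetyl group and N5 the methyl group, with N9 between them. C7 carries the ester group and C4 its hydrogen. Two bonds must form, C6-C4 and N5-C7, and they close a five-membered ring.

Which new bond should get going more readily? The forecaster reasoned that C6 would be the softer and more nucleophilic end of partner A. It reasoned that the ester on C7 would make C4 the electrophilic end of partner B. It expected C6-C4 to be the more developed bond, and it expected N5-C7 to lag.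

How high should the climb be? The forecaster judged that the acetyl group would draw electron density out of partner A. It judged that the ester would do the same to partner B. That mismatch was thought to raise the barrier. The forecaster reasoned that the high reactivity of partner A and the activation of partner B would keep that rise in check.

Where on the path should the saddle point lie? The forecaster reasoned that a strongly exothermic closure of the ring would make the transition state early. It expected both forming bonds to stay long against their final lengths, and it expected the carbon-carbon bond to be the shorter of the two.

Now the climb itself. Unless something else is named, an energy here is an electronic energy at M06-2X/def2-TZVP on geometries from B3LYP-D3(BJ)/def2-SVP in the gas phase and a barrier is counted from the complex of the two partners. For the step at hand, with the saddle point and the minima on both sides kept as optimised at B3LYP-D3(BJ)/def2-SVP, the barrier in electronic energy above the complex of the two partners in the gas phase comes to 7.5 kcal/mol at B3LYP-D3(BJ)/def2-SVP, 8.0 kcal/mol at B3LYP-D3(BJ)/def2-TZVP, 9.2 kcal/mol at ωB97M-V/def2-TZVP, 10.2 kcal/mol at ωB97X-D/def2-TZVP and 10.1 kcal/mol at M06-2X/def2-TZVP. The blind forecast of 11.0 kcal/mol for the barrier in electronic energy above the complex of the two partners at M06-2X/def2-TZVP//B3LYP-D3(BJ)/def2-SVP in the gas phase came out 0.9 kcal/mol too high, which counts as a hit.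

What does the saddle point look like? It has a single imaginary frequency of 301i cm-1. The optimised structure has a C6-C4 distance of 2.26 Å at the transition state. The forecast of 2.20 Å for C6-C4 came out 0.06 Å too short, which counts as a hit. The other new bond shows an N5-C7 distance of 2.63 Å. The forecast of 2.45 Å for N5-C7 came out 0.18 Å too short.

What does reaching that geometry cost each partner? The electronic distortion energy of partner A at B3LYP-D3(BJ)/def2-SVP in the gas phase, 10.3 kcal/mol, is larger than that of partner B, 2.1 kcal/mol. Between the two stands an electronic interaction energy of -14.7 kcal/mol between the two distorted partners at the transition state at B3LYP-D3(BJ)/def2-SVP in the gas phase.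

Which partner gives and which takes? Charges are IAO charges and bond orders are Wiberg bond orders in the IAO basis, at B3LYP-D3(BJ)/def2-SVP. On the orbital side, the gap from the HOMO of partner A to the LUMO of partner B at B3LYP-D3(BJ)/def2-SVP, 5.1 eV, is smaller than the gap from the HOMO of partner B to the LUMO of partner A at B3LYP-D3(BJ)/def2-SVP, 6.2 eV. Partner A has given up 0.07 e of charge at the transition state, and partner B has taken up 0.07 e of charge at the transition state.

How far have the new bonds come at the saddle point? The calculation finds a C6-C4 bond order of 0.22 at the transition state and an N5-C7 bond order of 0.10. For comparison, the ring closes with a C6-C4 distance of 1.41 Å at the product end of the path and an N5-C7 distance of 1.38 Å. The whole path carries a -113.6 kcal/mol reaction energy at M06-2X/def2-TZVP//B3LYP-D3(BJ)/def2-SVP in the gas phase, in electronic energy, between the minima at the two ends of the path. C6-C4 stands at 16% of its change in bond order at the transition state, and N5-C7 stands at 8% of its change in bond order. On average the two forming bonds stand at 12% of their change in bond order. The blind forecast that the transition state would be early holds: the transition state is early.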